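Let us start with what stands on the board. The reactant `CC(=O)[c:1]1[cH:7][cH:13][c:9]([O:10][CH2:6][CH:3]=[CH2:2])[cH:12][cH:8]1` is a benzene ring with an allyl ether oxygen, O10, on C9 and an acetyl group on C1, directly across the ring. C13 is the ring carbon next to C9 and bears a hydrogen. The allyl chain runs from O10 through C6 and C3 to the terminal carbon C2. In the product `CC(=O)[C:1]1=[CH:7][C@H:13]([CH2:2][CH:3]=[CH2:6])[C:9](=[O:10])[CH:12]=[CH:8]1` the C13-C2 bond forms and the O10-C6 bond breaks. C9-O10 rises to a double bond, and so does C6-C3, while C3-C2 drops to a single bond. The six atoms C2, C3, C6, O10, C9 and C13 make up the ring of the transition state, and its shape is a chair. The product is a cyclohexadienone with the allyl group on C13.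

What would we guess from this alone? The forecaster reasoned that the climb pays for two things: cutting an ether bond that it mistakenly thought conjugation with the ring should strengthen (that conjugation strengthens C9-O10, not the breaking O10-C6 bond), and giving up the stabilization of the benzene ring. It thought that the acetyl group would pull electron density out of the ring, so that the barrier should sit a little above that of the unsubstituted ether. For the reaction energy the forecaster argued that the new carbonyl and the new carbon-carbon bond would not repay the lost ring stabilization, so the dienone should lie above the reactant. It expected the acetyl group to stay conjugated within the dienone, which should soften that cost somewhat.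

Now we need energies, and a convention for them: what follows is electronic energy at ωB97M-V/def2-TZVP on geometries from B3LYP-D3(BJ)/def2-SVP in the gas phase wherever nothing else is named, with each barrier counted from the reactant at its lowest located minimum. For the saddle point the calculation gives a barrier of 41.3 kcal/mol in electronic energy above the reactant at its lowest located minimum at ωB97M-V/def2-TZVP//B3LYP-D3(BJ)/def2-SVP in the gas phase. On the height: the blind forecast of 34.0 kcal/mol for the barrier in electronic energy above the reactant at its lowest located minimum at ωB97M-V/def2-TZVP//B3LYP-D3(BJ)/def2-SVP in the gas phase came out 7.3 kcal/mol too low. For the dienone the calculation gives a reaction energy of 9.7 kcal/mol in electronic energy between the separate, relaxed molecules of the two sides at ωB97M-V/def2-TZVP//B3LYP-D3(BJ)/def2-SVP in the gas phase, and here the blind forecast of 8.0 kcal/mol for the reaction energy in electronic energy between the separate, relaxed molecules of the two sides at ωB97M-V/def2-TZVP//B3LYP-D3(BJ)/def2-SVP in the gas phase came out 1.7 kcal/mol too low, which counts as a hit.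

From where do we count? Taking the other starting point, the calculation gives a barrier of 40.7 kcal/mol in electronic energy above the minimum at the reactant end of the path at ωB97M-V/def2-TZVP//B3LYP-D3(BJ)/def2-SVP in the gas phase.

Next we keep the saddle point and change the level: on this one geometry the barrier in electronic energy above the reactant at its lowest located minimum in the gas phase comes to 35.5 kcal/mol at B3LYP-D3(BJ)/def2-SVP, 37.0 kcal/mol at PBE0-D3(BJ)/def2-TZVP, 43.9 kcal/mol at ωB97M-V/def2-SVP and 41.3 kcal/mol at ωB97M-V/def2-TZVP. Against the geometry's own level, going from B3LYP-D3(BJ)/def2-SVP to PBE0-D3(BJ)/def2-TZVP//B3LYP-D3(BJ)/def2-SVP, in electronic energy in the gas phase, raises the barrier by 1.5 kcal/mol. Likewise, going from B3LYP-D3(BJ)/def2-SVP to ωB97M-V/def2-SVP//B3LYP-D3(BJ)/def2-SVP, in electronic energy in the gas phase, raises the barrier by 8.5 kcal/mol.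

The medium comes at the end. According to the calculation, going from the gas phase to a conductor-like polarizable continuum model of toluene at B3LYP-D3(BJ)/def2-SVP, in electronic energy, moves the barrier by 1.0 kcal/mol, which counts as about the same. For the other continuum, going from the gas phase to a conductor-like polarizable continuum model of acetonitrile at B3LYP-D3(BJ)/def2-SVP, in electronic energy, lowers the barrier by 1.8 kcal/mol.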